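Bonds to make and break, read off `c1cc([C:1](COC/[CH:9]=[CH:2]/[CH:5]=[CH2:6])=[CH2:3])co1>>c1cc([C@@:1]23COC[C@H:9]2[CH:2]=[CH:5][CH2:6][CH2:3]3)co1`.

As drawn, from left to right, this step is an intramolecular Diels-Alder reaction.

C6-C3 and C9-C1 are the two new bonds, each between carbons that share no bond in the reactant. Nothing breaks outright; the changes elsewhere are in bond multiplicity. C2-C9 drops to a single bond, C6-C5 drops to a single bond, C3-C1 drops to a single bond, and C5-C2 rises to a double bond.

The reactant is an open-chain ether. One arm runs from the oxygen through a methylene to the diene, whose four carbons in sequence are C9, C2, C5 and C6; the C2-C9 double bond is drawn E, and C6 is a methylene end. The other arm runs from the oxygen through a methylene to C1 of the C3-C1 alkene, where C3 is also a methylene end. C1 carries a furan ring, bonded through a ring carbon that is not attached to the ring oxygen.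

The product is a bicyclic ether. Its six-membered carbocycle runs C1, C9, C2, C5, C6, C3, and a five-membered ring holding the oxygen shares the new C9-C1 bond with it. C1 is now a quaternary carbon, and C1 and C9 are both drawn as stereocentres.

The geometries, the harmonic frequencies and the energies all come from one level, B3LYP-D3(BJ)/def2-SVP in the gas phase; in this class one molecule becomes another; each reaction energy is the difference between the reactant and the product, each at its lowest located minimum: what the product side has, less what the reactant side has.

This step has an electronic reaction energy of -25.4 kcal/mol; with zero-point energy it stands at -21.5 kcal/mol: a correction of +3.9 kcal/mol.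

Zero-point energy is what vibrations hold even at absolute zero; no molecule is gained or lost here, so the correction reflects stiffer or softer vibrations, not more or fewer of them.

Over all 14,077 computed steps in which one molecule becomes another, whatever their class, none larger than 26 non-hydrogen atoms, 0.0 kcal/mol is the median correction, and from -0.9 kcal/mol to +1.8 kcal/mol lie four in five; without a class to go by, the estimate is the electronic reaction energy itself, give or take 1.8 kcal/mol.

Set apart as this class, 360 counted steps show a median correction of +4.1 kcal/mol, with +3.6 kcal/mol to +4.6 kcal/mol for four in five; this step's own correction lies inside that range.

With the class known, add 4.1 kcal/mol to a further step's electronic reaction energy to get the one with zero-point energy, with a margin of 0.5 kcal/mol, that range's farthest reach from its median; a margin here is on the correction alone, not on the reaction energy's own accuracy.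

On this step the coarser rule adds nothing: -25.4 kcal/mol against -21.5 kcal/mol computed, 3.9 kcal/mol apart, outside the coarser rule's margin of 1.8 kcal/mol.

The class's rule on this step: -25.4 kcal/mol plus 4.1 kcal/mol gives -21.3 kcal/mol, 0.2 kcal/mol from the computed -21.5 kcal/mol, inside the class's margin of 0.5 kcal/mol; on this step the class's rule is the closer of the two.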